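Which bonds have to be made and broken in `C[N+:6](=[CH2:7])[N-:8]C(=O)C(F)(F)F.[CH:1]#[CH:2]>>C[N:6]1[CH2:7][CH:1]=[CH:2][N:8]1C(=O)C(F)(F)F`, with C7, C1, N8 and C2 as the labelled ends?

As drawn, from left to right, this step is a 1,3-dipolar cycloaddition of an azomethine imine to an alkyne.

What are the two molecules on the left? One is an open chain holding two linked nitrogens. N6 carries a methyl group and the formal positive charge, and it is doubly bonded to C7, a methylene carbon. N8 carries the formal negative charge. The other molecule is ethyne, in which C1 and C2 share a triple bond.

What stands on the right? There is one neutral molecule, and it contains a five-membered ring. Going round that ring, the atoms run N6, C7, C1, C2, N8.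

Which bonds are new? C7-C1 forms between the methylene carbon and one ethyne carbon, and N8-C2 forms between the negatively charged nitrogen and the other ethyne carbon.

Which bonds are gone? No bond is lost outright. C7-N6 drops to a single bond, and C1-C2 drops to a double bond.

What sits at the four atoms of the new bonds? C7 bears two hydrogens, C1 and C2 bear one hydrogen each, and N8 bears a trifluoroacetyl group, attached through its carbonyl carbon.

The comparison is of electronic energies in the gas phase; the geometries come from B3LYP-D3(BJ)/def2-SVP and stay the same at both levels; each reaction energy is taken between the separate, relaxed molecules of the two sides. For this step the calculation gives a reaction energy of -62.8 kcal/mol at B3LYP-D3(BJ)/def2-SVP and of -60.2 kcal/mol at ωB97M-V/def2-TZVP, a shift of +2.6 kcal/mol. Among the 137 steps counted for this class, the median shift is +1.7 kcal/mol, with eight of ten between +0.7 kcal/mol and +2.8 kcal/mol; this step is among those counted and lies inside that span. On a further step of the class, the estimate of the reaction energy at ωB97M-V/def2-TZVP is the value at B3LYP-D3(BJ)/def2-SVP plus 1.7 kcal/mol, usually to within 1.1 kcal/mol, as far as that span reaches from the median; such a margin covers the move from one level to the other and says nothing of the error left at the second. On this step: -62.8 kcal/mol plus 1.7 kcal/mol gives -61.1 kcal/mol; the value computed at ωB97M-V/def2-TZVP is -60.2 kcal/mol, 0.9 kcal/mol away, inside the margin.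

How often such an estimate holds was counted on some computed cases of the class; for further cases it may hold less often.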